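In `C[C:8](Cl)=[C:1]=O.CC[C:7](C)=[C:6]=O>>CC[C@:7]1(C)[C:1](=O)[C@@:8](C)(Cl)[C:6]1=O`, the bonds to be made are C8-C6 and C1-C7. The step drawn here, read from left to right, is a [2+2] cycloaddition of two ketenes to a cyclobutane-1,3-dione. No connection between two atoms is lost outright: C8-C1 drops to a single bond, and C7-C6 drops to a single bond. One ketene, `C[C:8](Cl)=[C:1]=O`, carries a methyl group and a chlorine atom on C8, and its C1 is double-bonded to both C8 and oxygen. The other ketene, `CC[C:7](C)=[C:6]=O`, carries a methyl group and an ethyl group on C7, and its C6 is double-bonded to both C7 and oxygen. The product is `CC[C@:7]1(C)[C:1](=O)[C@@:8](C)(Cl)[C:6]1=O`, whose four-membered ring runs from C7 through C1, C8 and C6 back to C7. Each ketene contributes two adjacent ring atoms, C8 and C1 from one and C7 and C6 from the other. C1 and C6 stand opposite each other in the ring as ketone carbons, each with single bonds to C7 and C8 and one double bond, to oxygen. C7 and C8 are the other opposite pair, and each is drawn as a stereocentre with a defined configuration. The energies are electronic, in the gas phase; both levels are run on one set of geometries, from B3LYP-D3(BJ)/def2-SVP; each reaction energy is taken between the separate, relaxed molecules of the two sides. This step's reaction energy reads -28.6 kcal/mol at B3LYP/def2-SVP and -37.3 kcal/mol at B3LYP-D3(BJ)/def2-SVP: the reaction energy shifts by -8.7 kcal/mol. In this class, with 52 steps counted, the median shift is -7.3 kcal/mol and eight of ten fall between -7.9 kcal/mol and -5.2 kcal/mol; this step is not among those counted; it lies under that span. With a further step of this class in hand, take 7.3 kcal/mol off its reaction energy at B3LYP/def2-SVP to estimate the one at B3LYP-D3(BJ)/def2-SVP, with a margin of 2.1 kcal/mol, that span's farthest reach from its median; it is the shift's spread that the margin measures: how near either level comes to the true value is another matter. Worked on this step, -28.6 kcal/mol less 7.3 kcal/mol makes -35.9 kcal/mol, against -37.3 kcal/mol at B3LYP-D3(BJ)/def2-SVP; the two values lie 1.4 kcal/mol apart, inside the margin; a step beyond the span's end nearer the median can still lie inside the margin, which is the span's longer side.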